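Which bonds change in the step `CCC(=O)[N-:2][N+:3](C)=[CH2:5].c1cc([C:6]#[CH:9])co1>>CCC(=O)[N:2]1[N:3](C)[CH2:5][CH:9]=[C:6]1c1ccoc1`, what is its barrier, and what allowance does that barrier give for a next step of the same class?

In `CCC(=O)[N-:2][N+:3](C)=[CH2:5]`, N2 carries the formal negative charge and a propanoyl group, bonded through its carbonyl carbon. N3, bonded to N2, carries the formal positive charge and a methyl group, and it is double-bonded to the methylene end C5. In `c1cc([C:6]#[CH:9])co1`, C6 and C9 are the two carbons of the triple bond: C6 bears a furan ring, attached at a ring carbon that is not bonded to the ring oxygen, and C9 is the terminal carbon with one hydrogen. As drawn, from left to right, this step is a 1,3-dipolar cycloaddition of an azomethine imine to an alkyne.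

Two bonds form between the two molecules: C5-C9 joins the methylene end to the terminal carbon of the triple bond, and N2-C6 joins the acylated nitrogen to the carbon that bears the furan ring. C5-N3 drops to a single bond. C9-C6 is a triple bond in the starting molecule and a double bond in the product. The product `CCC(=O)[N:2]1[C:6](c2ccoc2)=[CH:9][CH2:5][N:3]1C` holds a new five-membered ring of two adjacent nitrogens and three carbons, and it carries no formal charges. In that ring C5 is a methylene carbon between N3 and C9, C9 bears one hydrogen, and C6 bears N2 and the furan ring.

Counted from the separated molecules: electronic energies, gas phase, geometries from B3LYP-D3(BJ)/def2-SVP throughout. This step's barrier reads 16.8 kcal/mol at B3LYP/def2-SVP and 6.9 kcal/mol at B3LYP-D3(BJ)/def2-SVP, a move by -9.9 kcal/mol. In its class the 392 steps computed alike have a median move of -8.6 kcal/mol; eight of ten are found in the span from -10.1 kcal/mol to -7.3 kcal/mol: this step lies inside that span. For a next step computed alike expect the barrier at B3LYP-D3(BJ)/def2-SVP within 1.5 kcal/mol of its barrier at B3LYP/def2-SVP plus the class's median: no fewer than eight of ten counted steps lay within the allowance. With nothing added this step's barriers at B3LYP/def2-SVP and at B3LYP-D3(BJ)/def2-SVP lie 9.9 kcal/mol apart; the sum with the median, 8.2 kcal/mol, is 1.3 kcal/mol off, within the allowance. This step is itself among the 392 steps counted.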